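`C/[CH:3]=[CH:1]/[CH-:4][N+:7]#[C:9]c1cccc(F)c1`

C3 carries a methyl group and one hydrogen, and a double bond joins it to C1. C1 and C4 each carry one hydrogen and no other group. C4 bears the formal negative charge and is bonded to C1 and to N7. N7 bears the formal positive charge and stands in a triple bond to C9. C9 carries a phenyl ring with a fluorine meta to the point of attachment. The reaction as drawn is `C/[CH:3]=[CH:1]/[CH-:4][N+:7]#[C:9]c1cccc(F)c1>>C[C@H:3]1[CH:1]=[CH:4][N:7]=[C:9]1c1cccc(F)c1`. The step drawn here, read from left to right, is a 1,5-electrocyclisation of a C-vinyl nitrile ylide.

The drawn product holds a five-membered ring. Its ring atoms are C3, C1, C4, N7 and C9, with the fluorophenyl ring on C9 and the methyl group on C3. For these bonds, charges are IAO charges and bond orders are Wiberg bond orders in the IAO basis. One bond forms, C9-C3, and it joins the two ends of the chain. In the drawing, C4-C1 rises to a double bond, C1-C3 drops to a single bond and N7-C9 drops from a triple to a double bond. C3 ends up as a stereocentre with hydrogen, the methyl group, C1 and C9 around it.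

For the energies, unless something else is named, an energy here is an electronic energy at B3LYP-D3(BJ)/def2-SVP in the gas phase and a barrier is counted from the minimum at the reactant end of the path. How far apart do C9 and C3 stand at a point near the start of the stretch in which the bonds change, and what is the energy there? Once 1% of the stretch of the path in which the bonds change lies behind, the electronic energy at B3LYP-D3(BJ)/def2-SVP in the gas phase has come to 8.3 kcal/mol above the minimum at the reactant end of the path; C9-C3 measures 2.78 Å (bond order 0.13).

Where does the transition state lie? The transition state is reached at 33% of the stretch of the path in which the bonds change.

How high does the path climb to it? The calculation finds an 11.3 kcal/mol barrier at B3LYP-D3(BJ)/def2-SVP in the gas phase, in electronic energy, above the minimum at the reactant end of the path, with an 8.9 kcal/mol barrier at ωB97M-V/def2-TZVP//B3LYP-D3(BJ)/def2-SVP in the gas phase, in electronic energy, above the minimum at the reactant end of the path beside it.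

How far has the bond change come at the transition state? Judged by how far the bond change has come at the transition state, 25% (under 40% early, over 60% late), the transition state is early; the per cent of the stretch says where it lies on the way, which is another measure.

At what point of the stretch does C9-C3 stand at the middle of its change? C9-C3 reaches half of its change at 51% of the stretch of the path in which the bonds change. The path runs in one stage.

Once more the bond to look at is C9-C3, the one that closes the ring. How do C9 and C3 stand at the last point to look at? Once 99% of the stretch of the path in which the bonds change lies behind, the electronic energy at B3LYP-D3(BJ)/def2-SVP in the gas phase has come to 18.2 kcal/mol below the minimum at the reactant end of the path; C9-C3 measures 1.65 Å (bond order 0.94). At 99% of that stretch the path is not yet at its end: the energy there lies 22.1 kcal/mol above the minimum at the product end of the path. The step comes out with a -40.3 kcal/mol reaction energy at B3LYP-D3(BJ)/def2-SVP in the gas phase, in electronic energy, between the minima at the two ends of the path. On the same geometries the more reliable ωB97M-V/def2-TZVP gives this step a reaction energy of -49.2 kcal/mol.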